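On seeing `COC(=O)[c:10]1[n:5][n:11][cH:8][n:1][n:2]1.CC[C:9]#[CH:6]>>CC[C:9]1=[CH:6][C@:10]2(C(=O)OC)[N:5]=[N:11][C@H:8]1[N:1]=[N:2]2`, the forecaster thought the six-membered ring would be the electron-poor four-electron component, and that the triple bond would be the two-electron one.

What do the structures themselves show? The ring holds four nitrogens, N1, N2, N5 and N11, and two carbons, C8 and C10. These two carbons face each other across the ring, with two nitrogens on each side. C10 bears the ester group and C8 a hydrogen. In the alkyne, C6 is the terminal carbon with its hydrogen, and C9 carries the ethyl group. Two bonds form, C10-C6 and C8-C9, and these bridge the ring from C10 to C8. Around the ring, N2-N1 and N5-N11 rise to double bonds, while C10-N2, C10-N5, N1-C8 and N11-C8 drop to single bonds. C6-C9 ends as a double bond.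

Which contact should be the strong one? The forecaster reasoned that the ester group on C10 would pull density out of the ring and lower its vacant orbital. It mistakenly thought that orbital would be concentrated most strongly on C10 and then on C8, whereas a π acceptor such as the ester makes the far carbon, C8, the more electrophilic of the two. It reasoned that the ethyl group on C9 would push density toward C6, and that C6 would therefore pair with C10.

How long should the two new bonds be at the transition state? The forecaster reasoned that C10-C6 would be the strongest contact between the two molecules. It expected C10-C6 to be the shorter of the two, with C8-C9 trailing it. The forecaster expected both distances to stay long.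

Where on the path should the transition state lie? The forecaster judged the step strongly exothermic, and it concluded that the transition state would come early.

How high should the barrier be? The forecaster argued that an alkyne would be a poorer reactant than an alkene, and that a lone ester would activate the ring only moderately. From those two points it reasoned toward a figure for the barrier.

The step drawn here, read from left to right, is a Diels-Alder reaction of an azine with an alkyne.

Partner A is `COC(=O)[c:10]1[n:5][n:11][cH:8][n:1][n:2]1`, which bears N1, N2, N5, C8, C10 and N11, and partner B is `[CH:6]#[C:9]CC`, which bears C6 and C9.

The saddle point of this step has a single imaginary frequency of 424i cm-1. Across the ester-bearing end the optimised structure shows C10-C6 measuring 2.15 Å at the transition state. The forecast of 2.22 Å for C10-C6 came out 0.07 Å too long, which counts as a hit. On the opposite side of the ring stands C8-C9 measuring 2.23 Å. The forecast of 2.36 Å for C8-C9 came out 0.13 Å too long, which counts as a hit. For comparison, the path closes with C10-C6 measuring 1.48 Å at the product end of the path and C8-C9 measuring 1.50 Å.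

Charges are IAO charges and bond orders are Wiberg bond orders in the IAO basis, at B3LYP-D3(BJ)/def2-SVP. How far have the two new bonds come at the saddle point? In the calculation they have C10-C6 with a bond order of 0.33 at the transition state and C8-C9 with a bond order of 0.29. The former triple bond has C6-C9 with a bond order of 2.48, and the ring has N2-N1 with a bond order of 1.59 and N5-N11 with a bond order of 1.58. C10-C6 stands at 32% of its change in bond order, and C8-C9 stands at 28% of its change in bond order. The two forming bonds have made 30% of their change in bond order on average. The blind forecast that the transition state would be early holds: this is an early transition state. The path runs in one stage, and along the path C10-C6 and C8-C9 change together.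

Now the energies. Unless something else is named, an energy here is an electronic energy at ωB97M-V/def2-TZVP on geometries from B3LYP-D3(BJ)/def2-SVP in the gas phase and a barrier is counted from the complex of the two partners. Between the frontier orbitals of the two molecules, the gap from the HOMO of partner B to the LUMO of partner A at B3LYP-D3(BJ)/def2-SVP, 3.9 eV, is smaller than the gap from the HOMO of partner A to the LUMO of partner B at B3LYP-D3(BJ)/def2-SVP, 7.9 eV. Partner A has taken up 0.13 e of charge at the transition state, and partner B has given up 0.13 e of charge at the transition state.

What does the shape of the saddle point cost each molecule? The electronic distortion energy of partner B at B3LYP-D3(BJ)/def2-SVP in the gas phase, 8.7 kcal/mol, is smaller than that of partner A, 21.4 kcal/mol. Set against that stands an electronic interaction energy of -20.4 kcal/mol between the two distorted partners at the transition state at B3LYP-D3(BJ)/def2-SVP in the gas phase.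

For the whole step there is a reaction energy that comes to -37.8 kcal/mol between the minima at the two ends of the path, in electronic energy at ωB97M-V/def2-TZVP//B3LYP-D3(BJ)/def2-SVP in the gas phase.

And the height of the barrier? Level after level on the same structures (the saddle point and the minima on both sides, from B3LYP-D3(BJ)/def2-SVP), the barrier in electronic energy above the complex of the two partners in the gas phase reads 19.1 kcal/mol at B3LYP-D3(BJ)/def2-SVP, 17.3 kcal/mol at B3LYP-D3(BJ)/6-31G(d), 20.5 kcal/mol at M06-2X/def2-TZVP, 21.9 kcal/mol at ωB97X-D/6-311+G(d,p) and 20.5 kcal/mol at ωB97M-V/def2-TZVP. The blind forecast of 17.5 kcal/mol for the barrier in electronic energy above the complex of the two partners at ωB97M-V/def2-TZVP//B3LYP-D3(BJ)/def2-SVP in the gas phase came out 3.0 kcal/mol too low.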